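`[H]/N=[C:3](/C)[NH2:4].N/[N:2]=[CH:9]/O`

Two bonds have to be made, N4-C9 and C3-N2, and one has to be broken, C3-N4, in `[H]/N=[C:3](/C)[NH2:4].N/[N:2]=[CH:9]/O>>[H]/N=[C:3](/C)[N:2](N)[CH:9](O)[NH2:4]`. On the left, `[H]/N=[C:3](/C)[NH2:4]` holds C3 with three neighbours: a methyl carbon, a doubly bonded nitrogen with its hydrogen, and the amino nitrogen N4. The other reactant, `N/[N:2]=[CH:9]/O`, has N2 doubly bonded to C9, with an amino group on N2 and a hydroxyl group on C9. C9-N2 drops to a single bond, as the drawn product `[H]/N=[C:3](/C)[N:2](N)[CH:9](O)[NH2:4]` has it. There N2 carries C3, C9 and its amino group, and C9 carries N4, the hydroxyl group and a hydrogen. N4 leaves C3 for C9, and N2 takes its place on C3. The methyl group and the other nitrogen stay on C3 as drawn. C3, N4, C9 and N2 are the reacting atoms, and at the transition state they form a ring of four atoms.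

What the structures leave open is how high the climb stands, where on the path its top comes, and in what order the bonds change. For the numbers, barriers are counted from the complex of the two partners; unless something else is named they are given in electronic energy, in the gas phase, at B3LYP-D3(BJ)/def2-SVP, and bond orders are Wiberg bond orders in the IAO basis.

Look at N4 and C9, and at C3 with N2 and N4 beside it: 25% into the stretch of the path in which the bonds change, the electronic energy at B3LYP-D3(BJ)/def2-SVP in the gas phase stands at 57.1 kcal/mol above the complex of the two partners; N4-C9 is 1.78 Å long (bond order 0.49), C3-N2 is 2.38 Å long (0.08), C3-N4 is 1.48 Å long (0.93).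

How high is the top of the climb? The computed climb comes out as a barrier in electronic energy above the complex of the two partners at B3LYP-D3(BJ)/def2-SVP in the gas phase that comes to 62.0 kcal/mol. Beside it stands a barrier in electronic energy above the complex of the two partners at ωB97M-V/def2-TZVP//B3LYP-D3(BJ)/def2-SVP in the gas phase that comes to 59.9 kcal/mol.

Where does the transition state lie on the path? The transition state comes at 40% of the stretch of the path in which the bonds change, and judged by how far the bond changes have come, the transition state is central. The path has a single stage.

Do N4-C9, C3-N2 and C3-N4 change together or one after the other? Along the path C3-N2 lags behind N4-C9, and along the path N4-C9 changes before C3-N4. And how do the two bonds at C3 go, C3-N4 and C3-N2? Along the path C3-N4 and C3-N2 change together. At which point on the path is each of the three half changed? N4-C9 is half changed at 26% of the stretch of the path in which the bonds change; C3-N2 is half changed at 57% of that stretch; C3-N4 is half changed at 55% of that stretch.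

Now look again at C3-N2 and C3-N4, and at N4-C9: 100% into the stretch of the path in which the bonds change, the electronic energy at B3LYP-D3(BJ)/def2-SVP in the gas phase stands at 13.2 kcal/mol above the complex of the two partners; N4-C9 is 1.44 Å long (bond order 1.02), C3-N2 is 1.46 Å long (0.96), C3-N4 is 2.41 Å long (0.03).

The point at 100% of that stretch is not the path's end: its energy stands 17.2 kcal/mol above the minimum at the product end of the path. The calculation gives a reaction energy in electronic energy between the minima at the two ends of the path at B3LYP-D3(BJ)/def2-SVP in the gas phase that comes to -4.0 kcal/mol.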